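Bonds to account for in `O=C[C:1]#[N+:2][S-:3].O=C(c1ccco1)[CH:8]=[CH2:7]>>O=C[C:1]1=[N:2][S:3][C@@H:8](C(=O)c2ccco2)[CH2:7]1`: C1-C7 and S3-C8 form, C1-N2 goes from a drawn triple bond to a drawn double bond, and C7-C8 drops to a single bond. The step drawn here, read from left to right, is a 1,3-dipolar cycloaddition of a nitrile sulfide to an alkene.

No bond is lost outright here; the two new sigma links are made while two existing bonds change order.

Left partner, `O=C[C:1]#[N+:2][S-:3]`: the reacting atoms are C1, N2 and S3, joined in that order. C1 is triple-bonded to N2, and N2 is singly bonded to S3. As drawn, N2 carries the positive formal charge and S3 the negative one. C1 has one substituent, a formyl group, so an aldehyde carbonyl is bonded directly to that reacting carbon. S3 has no neighbour other than N2.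

Right partner, `[CH2:7]=[CH:8]C(=O)c1ccco1`: C7 and C8 are the alkene carbons. C7 is a plain methylene end, with two hydrogens and no substituent. C8 carries one hydrogen and a ketone carbonyl. The other side of that carbonyl is a furan ring, attached through the ring carbon next to the furan oxygen.

Now the pairing. The two outer atoms of the C1, N2, S3 unit each go to one alkene carbon: C1 to the methylene end C7, and S3 to the ketone-bearing C8. The formyl-bearing carbon therefore ends up joined to the methylene, and the sulfur ends up joined to the carbon with the acyl group.

Product, `O=C[C:1]1=[N:2][S:3][C@@H:8](C(=O)c2ccco2)[CH2:7]1`: a five-membered ring, running C1, N2, S3, C8, C7 and back to C1. The drawn product has no formal charges. The formyl group stays on C1 and the furyl ketone stays on C8. C8 is now a stereocentre, drawn as one configuration. Both carbonyls and the furan ring are drawn the same on both sides of the arrow.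

What I want from the path: how far the two forming bonds have come at the saddle point, and where that places this step among its relatives.

How far a bond has come means the share that it has made of its change in Wiberg bond order between the path's two ends; energies are electronic, at B3LYP-D3(BJ)/def2-SVP, in the gas phase, counted from the complex of the two partners. This step's barrier is 6.0 kcal/mol and its reaction energy -41.6 kcal/mol. The saddle point has C1-C7 at 2.26 Å (bond order 0.23) and S3-C8 at 3.02 Å (bond order 0.13). The 410 steps of its class, computed alike, have a median of 27% for how far the two forming bonds have come at the saddle point, and eight of ten lie between 22% and 32%; here it is 18% on the mean: this step lies under the lower end of that span. These steps split at their median reaction energy, -33.6 kcal/mol: the more downhill half has its saddle points at a median of 26%, the other half at 29%: in this class the bonds have come less far at the saddle points of the more downhill steps; this step is of the more downhill half. Three classes computed alike, in the order of their median reaction energies, each with that median and with the median of how far the bonds have come at its saddle points: this step's class, 410 steps: -33.6 kcal/mol, 27%; a ring closure of an alpha-diazoimine to a 1,2,3-triazole, 54 steps: -22.4 kcal/mol, 20%; a Cope rearrangement, 509 steps: -2.0 kcal/mol, 49%. In this step's class the bonds have come within 5 points of the class's median in eight of ten or more of the steps: so much to allow for on a next step of the class; less far the more downhill that next step is. This step's reaction energy is better taken from ωB97M-V/def2-TZVP, which on the same geometries gives -52.1 kcal/mol. At ωB97M-V/def2-TZVP the median reaction energy for this step's class would be about -44 kcal/mol in place of -33.6 kcal/mol.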